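Study notes on one step, drawn as `C/[CH:2]=[CH:4]/[CH:6]=[CH:8]/Cl.FC(F)[CH:9]=[O:3]>>C[C@@H:2]1[CH:4]=[CH:6][C@H:8](Cl)[C@H:9](C(F)F)[O:3]1`. The forecaster's first thought was that the carbonyl group would be strongly polarized and that the difluoromethyl group would make its carbon even more electrophilic. As drawn, from left to right, this step is a hetero-Diels-Alder reaction of a diene with a heterodienophile. Partner A is `C/[CH:2]=[CH:4]/[CH:6]=[CH:8]/Cl`, which bears C2, C4, C6 and C8, and partner B is `[O:3]=[CH:9]C(F)F`, which bears O3 and C9.

Reading the drawing comes before anything else. C2 carries the methyl group, C8 carries the chlorine and C9 carries the difluoromethyl group. C8-C9 forms and C2-O3 forms, which closes a six-membered ring holding one oxygen. C9-O3 drops to a single bond. C6-C4 rises to a double bond. C8-C6 drops to a single bond, and C4-C2 drops to a single bond. So the product ring keeps one carbon-carbon double bond, between C4 and C6.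

The forecaster reasoned that both new bonds would form in the same step but to very different extents. It expected the diene terminus C8 to attack the electrophilic carbonyl carbon, so C8-C9 should be well on its way at the saddle point. It reasoned that C2-O3 would lag, since oxygen should be the less electrophilic end and the methyl group on C2 should stabilize positive charge. The forecaster pictured that carbon-oxygen contact as clearly the longer of the two. For the barrier, the forecaster judged the diene to be only weakly activated. It thought of the methyl group as a mild donor and of the chlorine as a net acceptor through induction. Such a diene should be no especially strong nucleophile. The electron-poor carbonyl partner should still bring the barrier down somewhat. The forecaster inferred a barrier from those two opposing effects. The forecaster pictured bond formation roughly midway between reactants and product, so it judged the transition state central.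

Turning to the calculation, the transition state is the endo one, and its reacting atoms form a ring of six atoms. Geometry is the place to begin. The new bond C8-C9 ends up with a C8-C9 distance of 1.54 Å at the product end of the path, and the optimised saddle point has a C8-C9 distance of 2.02 Å at the transition state. The forecast of 2.02 Å for C8-C9 came out exactly right, which counts as a hit. The other new bond, C2-O3, ends up with a C2-O3 distance of 1.43 Å at the product end of the path, and the same saddle point has a C2-O3 distance of 2.09 Å at the transition state. The forecast of 2.55 Å for C2-O3 came out 0.46 Å too long.

Lengths alone leave open how much bonding is present at that point, so bond orders are the next thing to look at. By bond order is meant the Wiberg bond order in the IAO basis, by charge the IAO charge, at B3LYP-D3(BJ)/def2-SVP. The two new bonds show a C8-C9 bond order of 0.48 at the transition state and a C2-O3 bond order of 0.30. For the bonds already there, the same structure has a C9-O3 bond order of 1.44, a C6-C4 bond order of 1.43 and a C4-C2 bond order of 1.44. Beside them stands a C8-C6 bond order of 1.35. Measured against the two ends of the path, C8-C9 stands at 48% of its change in bond order, and C2-O3 stands at 32% of its change in bond order. The two forming bonds have made 40% of their change in bond order on average, with a synchronicity of 0.79 at the transition state. On the position along the path, the blind forecast that the transition state would be central holds: the transition state is central. Along the path the bonds change in one stage.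

What about the electrons moving between the molecules? For the orbitals of the two partners, the gap from the HOMO of partner A to the LUMO of partner B at B3LYP-D3(BJ)/def2-SVP, 4.3 eV, is smaller than the gap from the HOMO of partner B to the LUMO of partner A at B3LYP-D3(BJ)/def2-SVP, 6.8 eV. Charge at the saddle point is the companion question: partner A has given up 0.27 e of charge at the transition state, and partner B has taken up 0.27 e of charge at the transition state.

Energies remain. What follows is electronic energy with zero-point energy at ωB97M-V/def2-TZVP on geometries from B3LYP-D3(BJ)/def2-SVP in the gas phase, with each barrier counted from the separated molecules, wherever nothing else is named. The price of reshaping each molecule is the place to start: the electronic distortion energy of partner B at B3LYP-D3(BJ)/def2-SVP in the gas phase, 15.8 kcal/mol, is smaller than that of partner A, 25.3 kcal/mol. Splitting the climb into distortion and interaction, the 25.3 kcal/mol of electronic energy to distort partner A, the 15.8 kcal/mol of electronic energy to distort partner B and the electronic interaction energy of -28.4 kcal/mol between them add up to the barrier of 12.7 kcal/mol in electronic energy above the separated molecules at B3LYP-D3(BJ)/def2-SVP in the gas phase. For the step as a whole, the calculation has a reaction energy of -29.2 kcal/mol at ωB97M-V/def2-TZVP//B3LYP-D3(BJ)/def2-SVP in the gas phase, in electronic energy with zero-point energy, between the separate, relaxed molecules of the two sides. The height of the climb comes out as a barrier of 21.1 kcal/mol at ωB97M-V/def2-TZVP//B3LYP-D3(BJ)/def2-SVP in the gas phase, in electronic energy with zero-point energy, above the separated molecules. The blind forecast of 25.0 kcal/mol for the barrier in electronic energy with zero-point energy above the separated molecules at ωB97M-V/def2-TZVP//B3LYP-D3(BJ)/def2-SVP in the gas phase came out 3.9 kcal/mol too high.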